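Which bonds have to be made and broken between the labelled atoms? Look at the drawing: `CC(=O)[N-:2]/[N+:3](C)=[N:6]/C.C1CC1[C:9]#[CH:8]>>CC(=O)[N:2]1[N:3](C)[N:6](C)[C:9](C2CC2)=[CH:8]1`. The step drawn here, read from left to right, is a 1,3-dipolar cycloaddition of an azimine to an alkyne. What is the first molecule? In `C/[N:6]=[N+:3](\C)[N-:2]C(C)=O` you have a chain of three nitrogens: N2 carries the acetyl group and the formal negative charge, N3 in the middle carries a methyl group and the formal positive charge, and N6 at the far end carries a methyl group and stands double-bonded to N3. And its partner? In `[CH:8]#[C:9]C1CC1`, C9 of the triple bond carries the cyclopropyl group, while C8 is the terminal carbon with its hydrogen. Now the new bonds: N6-C9 forms, joining the methyl-bearing nitrogen to the cyclopropyl-bearing carbon, and N2-C8 forms, joining the acetyl-bearing nitrogen to the carbon with the hydrogen. What about breaking? N6-N3 drops to a single bond, and C9-C8 goes from a triple to a double bond. What do you get? The product `CC(=O)N1C=C(C2CC2)N(C)N1C` is a five-membered ring of three nitrogens and two carbons, drawn with no formal charges. Every barrier is taken from the separated molecules; all barriers rest on electronic energies from B3LYP-D3(BJ)/def2-SVP; the geometries are those optimised in the gas phase, and a solvent model enters by single-point energies on them. In a conductor-like polarizable continuum model of acetonitrile this step's barrier is 12.3 kcal/mol; in the SMD (solvation model based on density) continuum model of acetonitrile it is 11.9 kcal/mol: a change of -0.4 kcal/mol. Looking at all 418 counted steps of this class, this change of model moves the barrier by -1.0 kcal/mol in the median; -1.5 kcal/mol to -0.5 kcal/mol covers eight of ten steps; this step belongs to those counted and lies above that span. Should a further step of the class come up, the barrier in the SMD model of acetonitrile is estimated as the one in the conductor-like model of acetonitrile less 1.0 kcal/mol, the margin being 0.5 kcal/mol (so far does the span reach from its median); what the margin covers is the shift's spread among the counted steps, not a model's error. On the present step 12.3 kcal/mol less 1.0 kcal/mol comes out at 11.3 kcal/mol, while the SMD model of acetonitrile gives 11.9 kcal/mol; the two lie 0.6 kcal/mol apart, outside the margin; the barrier in the conductor-like model of acetonitrile, left as it is, lies 0.4 kcal/mol from the value computed in the SMD model of acetonitrile: nearer than the rule's estimate.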